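Student: What has to happen to these two molecules, bond by bond, and how high is the climb?

Tutor: Two bonds have to be made in `COC(=O)C[N+:6](=[CH2:3])[O-:5].COC[C:4]#[C:1]C>>COC[C:4]1=[C:1](C)[CH2:3][N:6](CC(=O)OC)[O:5]1`: C3-C1 and O5-C4. No drawn bond breaks outright. C3-N6 drops to a single bond. C1-C4 is drawn triple on the left and double on the right. Let us read the drawing slowly. In `[CH2:3]=[N+:6]([O-:5])CC(=O)OC`, C3 is a methylene end, double-bonded to the positively charged N6, and O5 is the negatively charged oxygen on that same nitrogen. N6 also carries a side chain, a methylene joined to the ester group. In `C[C:1]#[C:4]COC`, C1 carries a methyl group and C4 carries a methoxymethyl group.

The molecule on the right, `COC[C:4]1=[C:1](C)[CH2:3][N:6](CC(=O)OC)[O:5]1`, has a five-membered ring. Walk round it from O5: you pass N6, then C3, then C1, then C4, and you are back at O5. C3 is now a ring methylene between N6 and C1. The methyl group is still on C1, the methoxymethyl group is still on C4, and the ester side chain is still on N6.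

As drawn, from left to right, this step is a 1,3-dipolar cycloaddition of a nitrone to an alkyne.

Following the path takes energies and bond orders, and both need a convention. Unless something else is named, an energy here is an electronic energy at B3LYP-D3(BJ)/def2-SVP in the gas phase and a barrier is counted from the complex of the two partners. The bond orders are of Wiberg's kind, in the IAO basis and the charges are IAO charges.

Take the two pairs of atoms that have to meet, C3 with C1 and O5 with C4. How far apart do they stand on the climb, and what is the energy there? In the calculation, the point at 27% of the stretch of the path in which the bonds change has an electronic energy at B3LYP-D3(BJ)/def2-SVP in the gas phase of 13.0 kcal/mol above the complex of the two partners, with 2.35 Å for C3-C1 (bond order 0.19), 2.28 Å for O5-C4 (0.17).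

Where on the path does the transition state lie? The transition state lies at 39% of the stretch of the path in which the bonds change.

How far have the bond changes come at that point? Judged by how far the bond changes have come at the transition state, 31% on average (under 40% early, over 60% late), the transition state is early; the per cent of the stretch says where it lies on the way, which is another measure.

And how high is the transition state? The calculation gives a barrier of 14.6 kcal/mol above the complex of the two partners, in electronic energy at B3LYP-D3(BJ)/def2-SVP in the gas phase. Beside it stands a barrier of 17.1 kcal/mol above the complex of the two partners, in electronic energy at ωB97M-V/def2-TZVP//B3LYP-D3(BJ)/def2-SVP in the gas phase.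

The path runs in one stage.

Now return to C3-C1 and O5-C4. Where do these two bonds stand on the way down? On the computed path, the point at 77% of the stretch of the path in which the bonds change has an electronic energy at B3LYP-D3(BJ)/def2-SVP in the gas phase of 8.5 kcal/mol below the complex of the two partners, with 1.66 Å for C3-C1 (bond order 0.87), 1.80 Å for O5-C4 (0.72).

From the point at 77% of that stretch the energy has 34.2 kcal/mol yet to fall to the minimum at the product end of the path. The step has a -42.7 kcal/mol reaction energy between the minima at the two ends of the path, in electronic energy at B3LYP-D3(BJ)/def2-SVP in the gas phase.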